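`CC[N:7]=[N+:2]=[N-:3].FC(F)(F)OC[C:5]#[CH:1]>>CC[n:7]1[n:2][n:3][c:5](COC(F)(F)F)[cH:1]1`

`CC[N:7]=[N+:2]=[N-:3].C1COC(C[C:5]#[CH:1])O1>>CC[n:7]1[n:2][n:3][c:5](CC2OCCO2)[cH:1]1`

One class holds both reactions shown: taken from left to right as drawn, either one is a 1,3-dipolar cycloaddition of an azide to an alkyne.

The trifluoromethoxy member and the 1,3-dioxolan-2-yl member differ in one group, and that group belongs to the alkyne. On the left-hand side of each reaction stand two molecules: ethyl azide, with its ethyl group on N7 and its nitrogen chain running N7, N2, N3, and a terminal alkyne, with a hydrogen on C1 and a methylene carbon on C5. In the trifluoromethoxy member that methylene carbon carries the oxygen of the trifluoromethoxy group; in the 1,3-dioxolan-2-yl member it carries the ring carbon flanked by the two oxygens of the 1,3-dioxolan-2-yl group. On the right-hand side of each reaction stands one molecule, built on a five-membered ring of N7, N2, N3, C5 and C1. Two bonds are new in it, the same two in both reactions: N7-C1 and N3-C5. The triple bond C1-C5 is gone, and so are the formal charges on N2 and N3. The changed group sits on none of the atoms whose bonds change. On both sides the methylene carbon stands next to C5, and the group is attached to that methylene carbon, one atom removed from C5.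

One definition serves both members: right-hand side less left-hand side, taken between the separate, relaxed molecules of the two sides; gas phase and electronic energy are common to the four reaction energies; two reaction energies within 1.0 kcal/mol of each other are too close to call; otherwise the more negative one is named as the lower; the four numbers rest on the structures optimised at B3LYP-D3(BJ)/def2-SVP.

The trifluoromethoxy member's reaction energy at M06-2X/def2-TZVP amounts to -75.3 kcal/mol, the 1,3-dioxolan-2-yl member's to -73.2 kcal/mol, so that the trifluoromethoxy member lies 2.1 kcal/mol lower.

For the reaction energy at ωB97M-V/def2-TZVP the calculation returns -78.7 kcal/mol for the trifluoromethoxy member and -76.7 kcal/mol for the 1,3-dioxolan-2-yl member; the difference comes to 2.0 kcal/mol, and the lower value belongs to the trifluoromethoxy member.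

On paper, the 1,3-dioxolan-2-yl member's reaction forwards and the trifluoromethoxy member's backwards add up to an exchange, whose energy is the 1,3-dioxolan-2-yl member's reaction energy less the trifluoromethoxy member's.

Between M06-2X/def2-TZVP and ωB97M-V/def2-TZVP the shifts in reaction energy are -3.4 kcal/mol for the trifluoromethoxy member, -3.5 kcal/mol for the 1,3-dioxolan-2-yl member; with its sign, the difference is +2.1 kcal/mol before and +2.0 kcal/mol after the change, 0.1 kcal/mol apart.

From 327 reactions of this class 420 pairs were formed and counted: by size, reaction energies shift by 3.4 kcal/mol in the median and differences change by 0.2 kcal/mol; eight in ten differences change by no more than 0.4 kcal/mol; a lower member can be named at M06-2X/def2-TZVP in 291 pairs: at ωB97M-V/def2-TZVP the same member is lower in 268, the other in none, and the call is too close in 23; that count includes this pair.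

For one more pair from the class, the difference at M06-2X/def2-TZVP serves as the estimate at ωB97M-V/def2-TZVP, to within 0.4 kcal/mol eight times out of ten; in 268 of the 291 ranked pairs the lower member stays the same; single reaction energies are shifted at least twice as much, 3.4 kcal/mol against 0.2 kcal/mol in the median; agreement between the two settings is counted; the accuracy of either level is a separate matter.

This pair: a change of 0.1 kcal/mol in the difference, within the 0.4 kcal/mol that covers eight pairs in ten; at M06-2X/def2-TZVP as at ωB97M-V/def2-TZVP, the lower reaction energy belongs to the trifluoromethoxy member.

How often such an estimate holds was counted on some computed cases of the class; for further cases it may hold less often.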